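`C[N:7](O)[CH2:1][CH2:4][C:6](N)=O`

Notes on this step, starting from the drawing. N7 carries a methyl group and a hydroxy group, and it is tied to the methylene C1. C1 is joined to a second methylene, C4, and C4 is joined to C6, the carbonyl carbon of an amide group. C6 keeps its oxygen and its amino group through the step, and N7 keeps its methyl and hydroxy groups. The reaction as drawn: `C[N:7](O)[CH2:1][CH2:4][C:6](N)=O>>[CH2:4]=[CH2:1].C[N:7](O)[C:6](N)=O`

The two-carbon piece comes away at both of its ends. C1-N7 breaks and C4-C6 breaks. N7-C6 forms, and C1-C4 rises to a double bond. The two methylenes leave as ethene, and the nitrogen ends up on the carbonyl carbon. At the saddle point the reacting atoms form a ring of four atoms.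

The saddle point and the minima on both sides were optimised at B3LYP-D3(BJ)/def2-SVP. Every other level in these notes is a single point on those geometries. How high is the barrier at the geometry's own level? What does each of the other levels do to that number, and by how much? What happens to the reaction energy from level to level?

Barriers are counted from the minimum at the reactant end of the path; unless something else is named they are given in electronic energy, in the gas phase, at B3LYP-D3(BJ)/def2-SVP.

Shifts go down in the notes before the barriers. Start with the dispersion term. At B3LYP-D3(BJ)/def2-SVP, in electronic energy, the D3(BJ) dispersion term lowers the barrier, counted from the minimum at the reactant end of the path, by 1.9 kcal/mol. Two levels remain, and they share a basis set. Set against B3LYP-D3(BJ)/def2-SVP, M06-2X/def2-TZVP//B3LYP-D3(BJ)/def2-SVP raises the barrier, counted from the minimum at the reactant end of the path, by 3.1 kcal/mol, both in electronic energy in the gas phase. And for the second of the pair, set against B3LYP-D3(BJ)/def2-SVP, ωB97M-V/def2-TZVP//B3LYP-D3(BJ)/def2-SVP raises the barrier, counted from the minimum at the reactant end of the path, by 2.9 kcal/mol, both in electronic energy in the gas phase.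

Now the barriers themselves, in that same order of levels, with the geometry's own level in front. With the saddle point and the minima on both sides kept as optimised at B3LYP-D3(BJ)/def2-SVP, the barrier in electronic energy above the minimum at the reactant end of the path in the gas phase comes to 68.9 kcal/mol at B3LYP-D3(BJ)/def2-SVP, 70.9 kcal/mol at B3LYP/def2-SVP, 72.0 kcal/mol at M06-2X/def2-TZVP and 71.8 kcal/mol at ωB97M-V/def2-TZVP.

Now the two ends of the path, in the same order. For the geometry's own level the calculation has an 18.9 kcal/mol reaction energy in electronic energy between the minima at the two ends of the path at B3LYP-D3(BJ)/def2-SVP in the gas phase. The next single point comes with a 17.6 kcal/mol reaction energy in electronic energy between the minima at the two ends of the path at B3LYP/def2-SVP//B3LYP-D3(BJ)/def2-SVP in the gas phase. Then come a 19.1 kcal/mol reaction energy in electronic energy between the minima at the two ends of the path at M06-2X/def2-TZVP//B3LYP-D3(BJ)/def2-SVP in the gas phase and a 19.1 kcal/mol reaction energy in electronic energy between the minima at the two ends of the path at ωB97M-V/def2-TZVP//B3LYP-D3(BJ)/def2-SVP in the gas phase.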